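`C=CC[N+:5](=[CH2:2])[O-:8].CO[C:6](C)=[CH2:4]>>C=CC[N:5]1[CH2:2][C@:6](C)(OC)[CH2:4][O:8]1`

`C=CC[N+:5](=[CH2:2])[O-:8].C[C:6](C(F)(F)F)=[CH2:4]>>C=CC[N:5]1[CH2:2][C@@:6](C)(C(F)(F)F)[CH2:4][O:8]1`

Read from left to right, both reactions drawn here are of one class: each is a 1,3-dipolar cycloaddition of a nitrone to an alkene.

The single change: the methoxy member has a methoxy group on C6, and the trifluoromethyl member has a trifluoromethyl group on that atom. Everything else in the two sets of reactants is shared. The nitrone is the same molecule in both: N5 carries an allyl group, a double bond to the methylene carbon C2, and the oxygen O8, with a formal plus charge on N5 and a formal minus charge on O8. The alkene partner in each member has a double bond between C6 and the methylene carbon C4, and C6 also carries a methyl group. Two bonds form, C2-C6 and O8-C4. Neither drawing shows a bond breaking outright; C2-N5 drops to a single bond and C6-C4 drops to a single bond. Note for later: the changed group sits directly on C6, an atom that gains a bond. Each product is a neutral five-membered ring running N5, C2, C6, C4, O8 and back to N5. C6 is now a ring carbon bearing the methyl group and the changed group, and the allyl group stays on N5 with its own double bond untouched.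

Gaps of 1.0 kcal/mol or less are left uncalled; every barrier below is an electronic energy at B3LYP-D3(BJ)/def2-SVP; the geometries come from the gas phase for both media; the two barriers have the same kind of zero: the separated molecules.

In the gas phase, the methoxy member has a barrier of 15.4 kcal/mol and the trifluoromethyl member one of 5.5 kcal/mol: the two lie 9.9 kcal/mol apart, and the trifluoromethyl member has the lower barrier.

In a conductor-like polarizable continuum model of toluene one finds a barrier of 17.4 kcal/mol for the methoxy member and of 6.8 kcal/mol for the trifluoromethyl member; the trifluoromethyl member's is the lower by 10.6 kcal/mol.

The barriers move by +2.0 kcal/mol for the methoxy member and by +1.3 kcal/mol for the trifluoromethyl member between the gas phase and the conductor-like model of toluene: the gap (the trifluoromethyl member's barrier less the methoxy member's) goes from -9.9 kcal/mol to -10.6 kcal/mol and so moves by 0.7 kcal/mol.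

For the 161 pairs counted in this class, which 208 reactions make up, 1.5 kcal/mol is the median size of a barrier's move and 0.2 kcal/mol that of a gap's; eight of ten gaps move by 0.5 kcal/mol or less; of the 97 pairs whose gap is called in the gas phase, the order in the conductor-like model of toluene is the same in 87, the reverse in none and too close to call in 10; the count takes in this pair too.

Should a further pair of this class come up, take the gap in the gas phase as the estimate of the gap in the conductor-like model of toluene, usually to within 0.5 kcal/mol; against a gap's 0.2 kcal/mol, a barrier's own median move is 1.5 kcal/mol: twice as much or more; these numbers leave aside how near the continuum model comes to the truth.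

With 0.7 kcal/mol, the move of this pair's gap lies beyond the allowance of 0.5 kcal/mol; and the order stands: the lower barrier is the trifluoromethyl member's in the gas phase and in the conductor-like model of toluene.

How often such an estimate holds was counted on some computed cases of the class; for further cases it may hold less often.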